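A methoxy group on one alkene carbon and a methyl group on the other are the only groups beyond hydrogen at the reacting atoms of `[CH:5]#[N+:3][NH-:7].CO/[CH:1]=[CH:9]/C>>CO[C@H:1]1[NH:7][N:3]=[CH:5][C@@H:9]1C`. As drawn, from left to right, this step is a 1,3-dipolar cycloaddition of a nitrile imine to an alkene. Each of the two reactants is open-chain and neutral overall. The three-atom partner, `[CH:5]#[N+:3][NH-:7]`, is a chain of C5, N3 and N7. Its terminal carbon C5 bears one hydrogen and is triply bonded to the central nitrogen N3, which carries the formal positive charge. N3 is singly bonded to the terminal nitrogen N7, which bears one hydrogen and the formal negative charge. These two hydrogens are the chain's only substituents. The alkene `CO/[CH:1]=[CH:9]/C` has its carbon-carbon double bond between C1 and C9. C1 bears one hydrogen and the methoxy group, attached through its oxygen; C9 bears one hydrogen and the methyl group. The two groups stand trans across the double bond as drawn, and the methoxy oxygen and the methyl carbon lie one bond outside the reacting atoms. Two bonds form. C5-C9 joins the carbon end of the chain to the methyl-bearing alkene carbon, and N7-C1 joins the nitrogen end of the chain to the methoxy-bearing alkene carbon. C9-C1 drops to a single bond, and C5-N3 drops to a double bond. The product `CO[C@H:1]1[NH:7][N:3]=[CH:5][C@@H:9]1C` contains a new five-membered ring, with C1, N7, N3, C5 and C9 in sequence, and it carries no formal charges. C1 and C9 are now stereocentres, each bearing its original group and one hydrogen, while N7 keeps its hydrogen and C5 keeps its hydrogen. Counted from the separated molecules: electronic energies, gas phase, geometries from B3LYP-D3(BJ)/def2-SVP throughout. +1.9 kcal/mol: by so much this step's barrier moves from B3LYP-D3(BJ)/def2-SVP, 6.6 kcal/mol, to B3LYP-D3(BJ)/def2-TZVP, 8.5 kcal/mol. Among the 173 steps of its class computed alike the median move is +2.6 kcal/mol; between +2.1 kcal/mol and +3.9 kcal/mol lie eight of ten: this step lies under the lower end of that span. Add the class's median to a barrier at B3LYP-D3(BJ)/def2-SVP: in eight of ten or more of these steps the sum lay within 1.3 kcal/mol of the barrier at B3LYP-D3(BJ)/def2-TZVP; on a next step of the class allow for as much. Held against this step: the sum, 9.2 kcal/mol, lies 0.7 kcal/mol from the barrier at B3LYP-D3(BJ)/def2-TZVP, 8.5 kcal/mol: inside the allowance.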